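Two methyl groups, an amino group and a hydrogen sit on the four ring carbons of this molecule, one on each, and you will see in a moment that all four of those carbons are reacting atoms. Here is the step as drawn: `C[c:5]1o[c:7](N)[c:4](C)[cH:6]1>>C[C:5]12O[C:7]1(N)[C:4](C)=[CH:6]2`. What is called its class here: steps of two public data sets, computed anew, whose bonds form, break and change in order between the same elements and in the same pattern as this one's.

What is the reactant? It is a furan, `C[c:5]1[cH:6][c:4](C)[c:7](N)o1`: a five-membered ring of one oxygen and four carbons, with two double bonds as drawn. Where does each group stand? C7 is bonded to the ring oxygen and bears the amino group. C5, on the other side of that oxygen, bears a methyl group. C4 is bonded to C7 and bears the second methyl group. C6 lies between C4 and C5 and bears the hydrogen.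

Now, which bonds change? Take the two carbons that flank the oxygen, C5 and C7: you join them, and C7-C5 forms. In the furan as you draw it, the double bonds are C7-C4 and C5-C6. C7-C4 drops to a single bond. C5-C6 drops to a single bond. C4-C6 rises to a double bond. Does anything enter or leave? One molecule goes in, one comes out, with the same atoms on both sides, and both carbon-oxygen bonds of the ring remain.

What do you get? The product is the bicyclic `C[C:4]1=[CH:6][C:5]2(C)O[C:7]12N`. The new C7-C5 bond is shared by two new rings: a three-membered ring with the oxygen, and a four-membered ring of carbons that holds the double bond. C5 keeps its methyl group and C7 its amino group, and each now bears four single bonds.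

Both barriers are electronic energies in the gas phase, counted from the minimum at the reactant end of the path, on geometries from B3LYP-D3(BJ)/def2-SVP. 90.2 kcal/mol at M06-2X/def2-TZVP, 89.6 kcal/mol at ωB97M-V/def2-TZVP: this step's barrier moves by -0.6 kcal/mol between the two. The class's own record, 59 steps computed alike: a median move of -1.2 kcal/mol, eight of ten from -2.1 kcal/mol to -0.6 kcal/mol: this step lies at the upper edge of that span. A next step of this class computed alike: its barrier at M06-2X/def2-TZVP plus the class's median, give or take 0.9 kcal/mol, is what to expect at ωB97M-V/def2-TZVP: it held in eight of ten or more of these steps. For this step too the sum came within the allowance: 89.0 kcal/mol, 0.6 kcal/mol from its barrier at ωB97M-V/def2-TZVP; taken as it is, the barrier at M06-2X/def2-TZVP misses that at ωB97M-V/def2-TZVP by 0.6 kcal/mol; this step is one of the 59 steps counted.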